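`COC(=O)[C:1]1=[C:10](C(F)F)[N:4](C)[C:6](=[O:3])[C:9]1=[O:2]`

A: C6 carries O3 and stands in the ring between N4 and C9, and C9 carries O2. N4 bears a methyl group, C10 bears the difluoromethyl group, and C1 bears the ester group. The reaction as drawn is `COC(=O)[C:1]1=[C:10](C(F)F)[N:4](C)[C:6](=[O:3])[C:9]1=[O:2]>>COC(=O)[C:1](/[C:10](C(F)F)=[N:4]/C)=[C:9]=[O:2].[C-:6]#[O+:3]`. The step drawn here, read from left to right, is a loss of carbon monoxide from a pyrrole-2,3-dione to an imidoylketene.

B: What would one expect from these structures alone?

A: The forecaster reasoned that C6-C9 would be weak because two adjacent carbonyl carbons would be electron-poor and their dipoles would repel. It expected the nitrogen lone pair to push into the forming imine and expel carbon monoxide. It thought the difluoromethyl group would hinder that push.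

B: And the balance between the two sides?

A: The forecaster argued that the product side would gain the strong triple bond of carbon monoxide and a conjugated ketene. It reasoned that the reactant would give up an amide, a ketone and two sigma bonds. The forecaster concluded that the step would face a barrier and that the products would lie above the reactant.

B: How high does the calculation go?

A: The level is ωB97M-V/def2-TZVP//B3LYP-D3(BJ)/def2-SVP in the gas phase, the energies are given in electronic energy and a barrier is counted from the reactant at its lowest located minimum, unless something else is named. The calculation arrives at a barrier that comes to 43.4 kcal/mol above the reactant at its lowest located minimum, in electronic energy at ωB97M-V/def2-TZVP//B3LYP-D3(BJ)/def2-SVP in the gas phase. On the climb itself, the blind forecast of 37.0 kcal/mol for the barrier in electronic energy above the reactant at its lowest located minimum at ωB97M-V/def2-TZVP//B3LYP-D3(BJ)/def2-SVP in the gas phase came out 6.4 kcal/mol too low.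

B: Is there a second place to start the count?

A: Read along the path itself, the step has a barrier that comes to 43.4 kcal/mol above the minimum at the reactant end of the path, in electronic energy at ωB97M-V/def2-TZVP//B3LYP-D3(BJ)/def2-SVP in the gas phase.

B: Now the same structures at other levels.

A: One set of structures, the saddle point and the minima on both sides as optimised at B3LYP-D3(BJ)/def2-SVP, gives a barrier in electronic energy above the reactant at its lowest located minimum in the gas phase of 46.5 kcal/mol at B3LYP-D3(BJ)/def2-SVP, 44.9 kcal/mol at M06-2X/6-31G(d), 54.3 kcal/mol at PBE0-D3(BJ)/def2-SVP, 47.3 kcal/mol at ωB97X-D/6-311+G(d,p) and 43.4 kcal/mol at ωB97M-V/def2-TZVP.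

B: How does each compare with the level of the geometry?

A: From B3LYP-D3(BJ)/def2-SVP to M06-2X/6-31G(d)//B3LYP-D3(BJ)/def2-SVP the barrier, counted from the reactant at its lowest located minimum, falls by 1.6 kcal/mol; both barriers are in electronic energy in the gas phase. In the other direction, from B3LYP-D3(BJ)/def2-SVP to PBE0-D3(BJ)/def2-SVP//B3LYP-D3(BJ)/def2-SVP the barrier, counted from the reactant at its lowest located minimum, rises by 7.8 kcal/mol; both barriers are in electronic energy in the gas phase. The third comparison is short: from B3LYP-D3(BJ)/def2-SVP to ωB97X-D/6-311+G(d,p)//B3LYP-D3(BJ)/def2-SVP the barrier, counted from the reactant at its lowest located minimum, moves by 0.8 kcal/mol: the two values count as about the same; both barriers are in electronic energy in the gas phase.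

B: And with a continuum of solvent around the molecule?

A: There are two solvents, with two models each. For the first, the barrier, counted from the reactant at its lowest located minimum, rises by 2.5 kcal/mol on the way from the gas phase into a conductor-like polarizable continuum model of toluene, at B3LYP-D3(BJ)/def2-SVP, in electronic energy. With its second model, the barrier, counted from the reactant at its lowest located minimum, rises by 4.0 kcal/mol on the way from the gas phase into the SMD (solvation model based on density) continuum model of toluene, at B3LYP-D3(BJ)/def2-SVP, in electronic energy.

B: The other solvent?

A: The barrier, counted from the reactant at its lowest located minimum, rises by 4.5 kcal/mol on the way from the gas phase into a conductor-like polarizable continuum model of acetonitrile, at B3LYP-D3(BJ)/def2-SVP, in electronic energy. The second model has it this way: the barrier, counted from the reactant at its lowest located minimum, rises by 6.1 kcal/mol on the way from the gas phase into the SMD (solvation model based on density) continuum model of acetonitrile, at B3LYP-D3(BJ)/def2-SVP, in electronic energy.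

B: Where does the step lead?

A: The step has a reaction energy of 27.0 kcal/mol between the minima at the two ends of the path, in electronic energy at ωB97M-V/def2-TZVP//B3LYP-D3(BJ)/def2-SVP in the gas phase. The geometry's own level gives a reaction energy of 36.0 kcal/mol between the minima at the two ends of the path, in electronic energy at B3LYP-D3(BJ)/def2-SVP in the gas phase. The calculation also finds a reaction energy of 29.3 kcal/mol between the separate, relaxed molecules of the two sides, in electronic energy at ωB97M-V/def2-TZVP//B3LYP-D3(BJ)/def2-SVP in the gas phase. The blind forecast of 8.0 kcal/mol for the reaction energy in electronic energy between the separate, relaxed molecules of the two sides at ωB97M-V/def2-TZVP//B3LYP-D3(BJ)/def2-SVP in the gas phase came out 21.3 kcal/mol too low.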